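Q: In `[H]/[N:9]=[CH:3]/[N:4](O)[CH2:8]C>>C[CH2:8][NH:9]/[CH:3]=[N:4]/O`, which bonds have to be made and broken, and how firm is a barrier for such a step?

A: C8-N9 has to be made and C8-N4 has to be broken. In this step, as in every member of its class, a carbon-nitrogen bond forms, a carbon-nitrogen bond breaks, a carbon-nitrogen single bond becomes a double bond and a carbon-nitrogen double bond becomes a single bond; the members are steps that start from one molecule, all from two public data sets and recomputed here. In the steps of one class the same bonds change and the same ones share an atom; the members have at most 9 non-hydrogen atoms.

The reactant is one open-chain molecule with no formal charge. Its central carbon, C3, bears one hydrogen and holds a double bond to N9 and a single bond to N4. N9 bears one hydrogen. N4 has three single bonds: to C3, to the oxygen of a hydroxyl group and to C8, the methylene carbon of an ethyl group. Across the C3-N9 double bond, the drawing sets the hydrogen on N9 opposite N4.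

The ethyl group changes nitrogen: C8-N4 breaks and the new bond C8-N9 forms. C3-N9 drops to a single bond, and N4-C3 rises to a double bond. At the saddle point, the reacting atoms C8, N9, C3 and N4 form a ring of four atoms. In the product, N9 bears the ethyl group and its hydrogen, and N4 bears only the hydroxyl group beside its new double bond. Across that double bond, the drawing sets N9 opposite the hydroxyl oxygen.

Counted from the minimum at the reactant end of the path: electronic energies, gas phase, geometries from B3LYP-D3(BJ)/def2-SVP throughout. +4.0 kcal/mol: by so much this step's barrier moves from B3LYP-D3(BJ)/def2-SVP, 69.5 kcal/mol, to ωB97M-V/def2-TZVP, 73.5 kcal/mol. In its class, 83 steps computed alike, the same change comes to -0.6 kcal/mol in the median and to between -2.2 kcal/mol and +4.5 kcal/mol in eight of ten: this step lies inside that span. A median move of -0.6 kcal/mol is less than the scatter around it: the allowance counts for more than the median; the barrier at ωB97M-V/def2-TZVP of a next step computed alike is estimated by its barrier at B3LYP-D3(BJ)/def2-SVP with the class's median added, give or take 5.1 kcal/mol: of the steps counted, eight of ten or more bear that out. If nothing is added, this step's barrier at B3LYP-D3(BJ)/def2-SVP is 4.0 kcal/mol off the one at ωB97M-V/def2-TZVP; the sum with the median, 68.9 kcal/mol, is 4.6 kcal/mol off, within the allowance; on this step the median added makes the miss larger, not smaller. This step belongs to the 83 steps counted.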